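Groups first, read straight off the drawing: `CCc1cccc([C:1]#[N+:7][S-:4])c1.CO[CH:6]=[CH2:5]>>CCc1cccc([C:1]2=[N:7][S:4][CH2:5][C@@H:6]2OC)c1`.

C1 carries an aryl ring, and that ring also holds an ethyl group meta to C1. N7 stands between C1 and S4, with a formal plus charge on N7 and a formal minus charge on S4. On the other partner, C6 carries a methoxy group and C5 is a bare methylene end. So the methoxy group sits right on one reacting carbon and the aryl ring right on another.

As drawn, from left to right, this step is a 1,3-dipolar cycloaddition of a nitrile sulfide to an alkene.

Two bonds form, C1-C6 and S4-C5. C6-C5 drops to a single bond. C1-N7 is drawn triple on the left and double on the right. The product is a five-membered ring of C1, N7, S4, C5 and C6, with the aryl ring still on C1 and the methoxy group still on C6.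

The saddle point and the minima on both sides were optimised at B3LYP-D3(BJ)/def2-SVP, and every other level here is a single point on those geometries. How high is the barrier at each level? What does each level give for the reaction energy? And how far does each barrier lie from the value at the level of the optimisation?

Barriers are counted from the separated molecules; unless something else is named they are given in electronic energy, in the gas phase, at B3LYP-D3(BJ)/def2-SVP. My starting entry is a barrier in electronic energy above the separated molecules at B3LYP-D3(BJ)/def2-SVP in the gas phase that comes to 8.3 kcal/mol. Swapping only the basis set, the calculation has a barrier in electronic energy above the separated molecules at B3LYP-D3(BJ)/6-31G(d)//B3LYP-D3(BJ)/def2-SVP in the gas phase that comes to 8.4 kcal/mol. The remaining three levels use one basis set between them, so I take them one functional after another. The first entry is a barrier in electronic energy above the separated molecules at M06-2X/def2-TZVP//B3LYP-D3(BJ)/def2-SVP in the gas phase that comes to 15.3 kcal/mol. Then comes a barrier in electronic energy above the separated molecules at ωB97M-V/def2-TZVP//B3LYP-D3(BJ)/def2-SVP in the gas phase that comes to 13.5 kcal/mol. The last entry is a barrier in electronic energy above the separated molecules at ωB97X-D/def2-TZVP//B3LYP-D3(BJ)/def2-SVP in the gas phase that comes to 15.7 kcal/mol.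

Now the whole step, from the two reactants to the closed ring, in the same order. The starting entry is a reaction energy of -39.3 kcal/mol in electronic energy between the separate, relaxed molecules of the two sides at B3LYP-D3(BJ)/def2-SVP in the gas phase. With the basis set swapped, the calculation has a reaction energy of -40.7 kcal/mol in electronic energy between the separate, relaxed molecules of the two sides at B3LYP-D3(BJ)/6-31G(d)//B3LYP-D3(BJ)/def2-SVP in the gas phase. The next entry is a reaction energy of -40.8 kcal/mol in electronic energy between the separate, relaxed molecules of the two sides at M06-2X/def2-TZVP//B3LYP-D3(BJ)/def2-SVP in the gas phase. Then comes a reaction energy of -46.9 kcal/mol in electronic energy between the separate, relaxed molecules of the two sides at ωB97M-V/def2-TZVP//B3LYP-D3(BJ)/def2-SVP in the gas phase. To close the list, I note a reaction energy of -42.8 kcal/mol in electronic energy between the separate, relaxed molecules of the two sides at ωB97X-D/def2-TZVP//B3LYP-D3(BJ)/def2-SVP in the gas phase.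

Back to the barrier, with each level set beside the level of the optimisation, same order again. Set against B3LYP-D3(BJ)/def2-SVP, B3LYP-D3(BJ)/6-31G(d)//B3LYP-D3(BJ)/def2-SVP moves the barrier, counted from the separated molecules, by 0.1 kcal/mol, which counts as about the same, both in electronic energy in the gas phase. Next, set against B3LYP-D3(BJ)/def2-SVP, M06-2X/def2-TZVP//B3LYP-D3(BJ)/def2-SVP raises the barrier, counted from the separated molecules, by 7.0 kcal/mol, both in electronic energy in the gas phase. Then, set against B3LYP-D3(BJ)/def2-SVP, ωB97M-V/def2-TZVP//B3LYP-D3(BJ)/def2-SVP raises the barrier, counted from the separated molecules, by 5.2 kcal/mol, both in electronic energy in the gas phase. Finally, set against B3LYP-D3(BJ)/def2-SVP, ωB97X-D/def2-TZVP//B3LYP-D3(BJ)/def2-SVP raises the barrier, counted from the separated molecules, by 7.4 kcal/mol, both in electronic energy in the gas phase.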